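`O=[C:3](O)[O:8][CH2:4][OH:9]`

C3-O9 to make, C3-O8 and C4-O9 to break: what does that amount to in `O=[C:3](O)[O:8][CH2:4][OH:9]>>[O:8]=[CH2:4].O=[C:3](O)[OH:9]`, and how high is the barrier?

The class of this step gathers steps that start from one molecule, drawn from two public data sets and recomputed at one level, in each of which, as here, a carbon-oxygen bond forms, two carbon-oxygen bonds break and a carbon-oxygen single bond becomes a double bond. Membership goes by the changing bonds and by which of them share an atom, not by what else the molecule bears; the largest member has 10 non-hydrogen atoms.

Let us take the reactant atom by atom. It is a monoester of carbonic acid, built from carbon, oxygen and hydrogen alone. C3 is its carbonyl carbon, and it bears a doubly bonded oxygen, a hydroxyl group and the ester oxygen O8. O8 links C3 to C4, a methylene carbon with two hydrogens, and the two carbon atoms are joined through O8 alone. C4 also bears a hydroxyl group, whose oxygen is O9. The four atoms to watch make up a chain, C3, O8, C4, O9, and C3 and O9 stand at its two ends.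

Now the changes. C4-O9 breaks and C3-O9 forms. C3-O8 breaks, and C4-O8 rises to a double bond. At the saddle point the reacting atoms C3, O8, C4 and O9 form a ring of four atoms.

Two molecules come out of the one. O8 and C4 make up formaldehyde, with a new double bond between them. C3 now bears O9 as a new hydroxyl group, and the second product is carbonic acid.

B3LYP-D3(BJ)/def2-SVP for energies, geometries and harmonic frequencies alike, an ideal gas at 298.15 K and 1 atm; in this class one molecule passes through the saddle point, and barriers count from the minimum at the reactant end of the path. To reach a free energy of activation the electronic barrier is corrected for zero-point energy, for thermal enthalpy and, through minus the temperature times its change, for entropy. In electronic energy the barrier is 62.5 kcal/mol, in free energy 60.2 kcal/mol: this step's correction comes to -2.3 kcal/mol. Counted over 110 of the class's steps, the correction has a median of -2.1 kcal/mol; the middle four fifths reach from -3.4 kcal/mol to -0.9 kcal/mol; the step told here lies inside that range. On a further step of the class take 2.1 kcal/mol off the electronic barrier and keep a margin of 1.3 kcal/mol: that held in at least four of five counted steps. Checked on this step itself: 60.4 kcal/mol from the rule, 60.2 kcal/mol from the calculation, a distance of 0.2 kcal/mol, inside the margin.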